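Read off the drawn structures, the diazo compound `COC(=O)[C:6](C#N)=[N+:7]=[N-:1]` carries a methyl ester group and a cyano group on C6, the carbon that is joined through N7 to the terminal nitrogen N1. Its partner `[CH:2]1=[CH:8]C1` is a three-membered ring whose double bond links C8 and C2, each bearing one hydrogen. In the product `COC(=O)[C@:6]1(C#N)[N:7]=[N:1][C@H:2]2C[C@H:8]21` C6-C8 and N1-C2 are new bonds, C8-C2 and C6-N7 drop to single bonds, and a five-membered ring stands fused to the three-membered one.

The forecaster reasoned that the ester and cyano groups leave C6 poor in electrons, and so mistook N1 for the nucleophilic end, which in a diazo compound is the carbon. It reasoned that cyclopropene is a rich alkene with a severely bent double bond, so that this pairing should give an easy approach. The forecaster judged that the s-trans arrangement would give up some conjugative stabilisation, and it thought that this would matter only slightly. For the reaction energy the forecaster argued that two sigma bonds replacing two pi bonds should release much energy, and that saturating the bent double bond should add to the release. Against this it expected a cost from the lost delocalisation of the two groups with the diazo unit.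

A convention is needed at this point: barriers are counted from the separated molecules; unless something else is named they are given in electronic energy, in the gas phase, at ωB97M-V/def2-TZVP//B3LYP-D3(BJ)/def2-SVP. For the saddle point with its ring of five reacting atoms the calculation finds a barrier in electronic energy above the separated molecules at ωB97M-V/def2-TZVP//B3LYP-D3(BJ)/def2-SVP in the gas phase that comes to 14.6 kcal/mol. On the height of this climb, the blind forecast of 8.0 kcal/mol for the barrier in electronic energy above the separated molecules at ωB97M-V/def2-TZVP//B3LYP-D3(BJ)/def2-SVP in the gas phase was 6.6 kcal/mol too low. The other side of the step is described by a reaction energy of -55.1 kcal/mol in electronic energy between the separate, relaxed molecules of the two sides at ωB97M-V/def2-TZVP//B3LYP-D3(BJ)/def2-SVP in the gas phase. The blind forecast of -50.0 kcal/mol for the reaction energy in electronic energy between the separate, relaxed molecules of the two sides at ωB97M-V/def2-TZVP//B3LYP-D3(BJ)/def2-SVP in the gas phase was 5.1 kcal/mol too high.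

The same saddle point can be quoted in further kinds of energy. With vibrational corrections one obtains a barrier in electronic energy with zero-point energy above the separated molecules at ωB97M-V/def2-TZVP//B3LYP-D3(BJ)/def2-SVP in the gas phase that comes to 15.6 kcal/mol, and next comes a barrier in enthalpy above the separated molecules at ωB97M-V/def2-TZVP//B3LYP-D3(BJ)/def2-SVP in the gas phase that comes to 15.0 kcal/mol. The harmonic treatment yields a barrier in free energy (harmonic, 1 atm) above the separated molecules at ωB97M-V/def2-TZVP//B3LYP-D3(BJ)/def2-SVP in the gas phase that comes to 27.5 kcal/mol. Treating the low modes differently leads to a barrier in free energy (low modes after Grimme, 1 atm) above the separated molecules at ωB97M-V/def2-TZVP//B3LYP-D3(BJ)/def2-SVP in the gas phase that comes to 28.0 kcal/mol. The standard state of a free energy fixes the concentration or pressure at which every species is counted, and for dissolved species the usual choice is one mole per litre. With that choice the result is a barrier in free energy (low modes after Grimme, 1 M) above the separated molecules at ωB97M-V/def2-TZVP//B3LYP-D3(BJ)/def2-SVP in the gas phase that comes to 26.1 kcal/mol.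

There remains the starting point of the count. Taken from the complex, the optimised structures give a barrier in electronic energy above the complex of the two partners at ωB97M-V/def2-TZVP//B3LYP-D3(BJ)/def2-SVP in the gas phase that comes to 17.6 kcal/mol.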